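`O=[C:5]=[C:8](F)F.CC(C)C(C)(C)[C:3]#[CH:1]`

The ketene carries two fluorines on C8, and its other carbon, C5, bears the oxygen. In the alkyne, C1 holds a hydrogen, while C3 stands next to a quaternary carbon with two methyl groups and an isopropyl group. The reaction is drawn as `O=[C:5]=[C:8](F)F.CC(C)C(C)(C)[C:3]#[CH:1]>>CC(C)C(C)(C)[C:3]1=[CH:1][C:8](F)(F)[C:5]1=O`. The step drawn here, read from left to right, is a [2+2] cycloaddition of a ketene with an alkyne to a cyclobutenone. Two bonds form, C8-C1 and C5-C3, and as drawn C8-C5 drops to a single bond and C1-C3 to a double bond. The product holds a four-membered ring with a carbonyl group in it.

A sceptic stops here before quoting anything. One saddle point lies between these structures, yet what exactly is meant by its barrier? Which kind of energy is counted, and from which zero? Unless something else is named, barriers are counted from the separated molecules and given in electronic energy, in the gas phase, at ωB97M-V/def2-TZVP//B3LYP-D3(BJ)/def2-SVP. The step then has a barrier of 5.8 kcal/mol at ωB97M-V/def2-TZVP//B3LYP-D3(BJ)/def2-SVP in the gas phase, in electronic energy, above the separated molecules.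

Does the zero-point term alter that figure? With it, the step has a barrier of 6.4 kcal/mol at ωB97M-V/def2-TZVP//B3LYP-D3(BJ)/def2-SVP in the gas phase, in electronic energy with zero-point energy, above the separated molecules. And what happens once enthalpy replaces the bare energy? Next comes a barrier of 6.0 kcal/mol at ωB97M-V/def2-TZVP//B3LYP-D3(BJ)/def2-SVP in the gas phase, in enthalpy, above the separated molecules.

The free energy of activation is the difference in Gibbs free energy between the transition state and the starting point, the quantity that enters the rate of a step. What does it come to here? The calculation finds a barrier of 18.6 kcal/mol at ωB97M-V/def2-TZVP//B3LYP-D3(BJ)/def2-SVP in the gas phase, in free energy (harmonic, 1 atm), above the separated molecules. Does the treatment of the low modes matter? The alternative treatment gives a barrier of 19.6 kcal/mol at ωB97M-V/def2-TZVP//B3LYP-D3(BJ)/def2-SVP in the gas phase, in free energy (low modes after Grimme, 1 atm), above the separated molecules. And what of the standard state? The harmonic case then has a barrier of 16.7 kcal/mol at ωB97M-V/def2-TZVP//B3LYP-D3(BJ)/def2-SVP in the gas phase, in free energy (harmonic, 1 M), above the separated molecules. Its counterpart stands at a barrier of 17.7 kcal/mol at ωB97M-V/def2-TZVP//B3LYP-D3(BJ)/def2-SVP in the gas phase, in free energy (low modes after Grimme, 1 M), above the separated molecules.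

From where is the count made? The two partners also form a complex, and that minimum offers a second zero. It yields a barrier of 9.2 kcal/mol at ωB97M-V/def2-TZVP//B3LYP-D3(BJ)/def2-SVP in the gas phase, in electronic energy, above the complex of the two partners. It also yields a barrier of 11.9 kcal/mol at ωB97M-V/def2-TZVP//B3LYP-D3(BJ)/def2-SVP in the gas phase, in free energy (harmonic, 1 atm), above the complex of the two partners. How far apart do the two zeros lie? Counted from the complex of the two partners the barrier in electronic energy at B3LYP-D3(BJ)/def2-SVP in the gas phase is 5.6 kcal/mol higher than counted from the separated molecules. The depth of the complex is no sharp number here: in a double-zeta basis close partners borrow each other's basis functions, and that lowers both the complex and the transition state by a few kcal/mol against the separated molecules.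

Where does the step lead? The step has a reaction energy of -67.1 kcal/mol at B3LYP-D3(BJ)/def2-SVP in the gas phase, in electronic energy, between the minima at the two ends of the path. The calculation finds a reaction energy of -69.0 kcal/mol at ωB97M-V/def2-TZVP//B3LYP-D3(BJ)/def2-SVP in the gas phase, in electronic energy, between the minima at the two ends of the path.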